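Start from the groups in `COCC(=O)[N:9]=[S@@:4](C)[CH2:5][C:3](C)=[CH2:8]>>COCC(=O)[N:9]([CH2:8][C:3](C)=[CH2:5])[S:4]C`. On the left, S4 carries a methyl group, N9 and the allyl chain through C5. N9 carries the methoxyacetyl group through its carbonyl carbon. C3 carries a methyl group and sits between C5 and the terminal methylene C8. On the right, N9 carries C8, S4 and the acyl group, and S4 keeps its methyl group. So C8-N9 forms, C5-S4 breaks, C3-C5 rises to a double bond, and C8-C3 and S4-N9 each drop to a single bond.

The step drawn here, read from left to right, is a [2,3] rearrangement of an allyl sulfilimine to an N-allyl sulfenamide.

The forecaster pictured one cyclic transition state with both bonds changing in parallel. It reasoned that charge should stay no more separated than in the reactant. The forecaster reasoned that the acyl group should push the barrier up slightly. It reasoned that the methyl group on C3 should help the new carbon-nitrogen bond form. The forecaster judged that a balance of these effects should set the barrier. The forecaster expected a clear release of energy over the step. It reasoned that a weak carbon-sulfur bond and an ylide-type sulfur-nitrogen bond should give way to a strong carbon-nitrogen bond and a normal sulfur-nitrogen bond.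

Now the numbers. What follows is electronic energy at ωB97M-V/def2-TZVP on geometries from B3LYP-D3(BJ)/def2-SVP in the gas phase, with each barrier counted from the reactant at its lowest located minimum, wherever nothing else is named. The calculation gives a barrier of 24.1 kcal/mol at ωB97M-V/def2-TZVP//B3LYP-D3(BJ)/def2-SVP in the gas phase, in electronic energy, above the reactant at its lowest located minimum. For the height of this climb, the blind forecast of 22.0 kcal/mol for the barrier in electronic energy above the reactant at its lowest located minimum at ωB97M-V/def2-TZVP//B3LYP-D3(BJ)/def2-SVP in the gas phase lies 2.1 kcal/mol under the calculated value.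

Next, the kind of energy. With zero-point energy the same saddle point stands at a barrier of 23.0 kcal/mol at ωB97M-V/def2-TZVP//B3LYP-D3(BJ)/def2-SVP in the gas phase, in electronic energy with zero-point energy, above the reactant at its lowest located minimum. Enthalpy brings a barrier of 22.8 kcal/mol at ωB97M-V/def2-TZVP//B3LYP-D3(BJ)/def2-SVP in the gas phase, in enthalpy, above the reactant at its lowest located minimum. Free energy comes as a barrier of 23.8 kcal/mol at ωB97M-V/def2-TZVP//B3LYP-D3(BJ)/def2-SVP in the gas phase, in free energy (harmonic, 1 atm), above the reactant at its lowest located minimum. The other standard state gives a barrier of 23.8 kcal/mol at ωB97M-V/def2-TZVP//B3LYP-D3(BJ)/def2-SVP in the gas phase, in free energy (harmonic, 1 M), above the reactant at its lowest located minimum. The low-mode treatment after Grimme places each vibration's entropy between that of a harmonic oscillator and that of a free rotor, closer to the rotor the softer the vibration, while zero-point energy and enthalpy stay harmonic. With that treatment the calculation reaches a barrier of 23.4 kcal/mol at ωB97M-V/def2-TZVP//B3LYP-D3(BJ)/def2-SVP in the gas phase, in free energy (low modes after Grimme, 1 atm), above the reactant at its lowest located minimum. Its counterpart at the other standard state is a barrier of 23.4 kcal/mol at ωB97M-V/def2-TZVP//B3LYP-D3(BJ)/def2-SVP in the gas phase, in free energy (low modes after Grimme, 1 M), above the reactant at its lowest located minimum.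

Same geometries, other levels. Side by side, the barrier in electronic energy above the reactant at its lowest located minimum in the gas phase, always with the saddle point and the minima on both sides as optimised at B3LYP-D3(BJ)/def2-SVP, comes to 15.8 kcal/mol at B3LYP-D3(BJ)/def2-SVP, 17.1 kcal/mol at B3LYP-D3(BJ)/6-31G(d), 21.6 kcal/mol at M06-2X/6-311+G(d,p), 23.3 kcal/mol at M06-2X/def2-TZVP and 24.1 kcal/mol at ωB97M-V/def2-TZVP.

Last come the continuum media. The barrier, counted from the reactant at its lowest located minimum, rises by 1.2 kcal/mol on the way from the gas phase into a conductor-like polarizable continuum model of acetonitrile, at B3LYP-D3(BJ)/def2-SVP, in electronic energy. The barrier, counted from the reactant at its lowest located minimum, moves by 0.7 kcal/mol on the way from the gas phase into a conductor-like polarizable continuum model of toluene, at B3LYP-D3(BJ)/def2-SVP, in electronic energy: the two values count as about the same.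

Where does the step lead? The path ends with a -25.9 kcal/mol reaction energy at ωB97M-V/def2-TZVP//B3LYP-D3(BJ)/def2-SVP in the gas phase, in electronic energy, between the minima at the two ends of the path. The step also carries a -21.4 kcal/mol reaction energy at ωB97M-V/def2-TZVP//B3LYP-D3(BJ)/def2-SVP in the gas phase, in electronic energy, between the reactant and the product, each at its lowest located minimum. The blind forecast of -22.0 kcal/mol for the reaction energy in electronic energy between the reactant and the product, each at its lowest located minimum at ωB97M-V/def2-TZVP//B3LYP-D3(BJ)/def2-SVP in the gas phase lies 0.6 kcal/mol under the calculated value and counts as a hit.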